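What does swapping the methoxy group for an acetoxy group do to the addition of nitrous oxide across a cyclohexene ring?

Let us begin with what the drawings show. Nitrous oxide, `[N-:4]=[N+:6]=[O:3]`, meets `CO[C:1]1=[CH:5]CCCC1` in the methoxy member and `CC(=O)O[C:1]1=[CH:5]CCCC1` in the acetoxy member. The varied group sits on C1, an atom of the ring double bond and one of the two carbons that gains a bond. Its neighbour C5 carries a hydrogen and gains the other bond. So O3-C1 forms and N4-C5 forms, while C1-C5 and N6-O3 each drop to a single bond. The new ring holds C1, C5, N4, N6 and O3, five atoms, fused to the six-membered carbon ring. In both members the atom on C1 is an oxygen; the change lies one atom out from there, where an acetyl group replaces the methyl group.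

From these structures the forecaster reasoned that donation from the filled alkene orbital into nitrous oxide would be decisive. It expected the lone pair on the methoxy oxygen to be free to conjugate with the double bond. In the acetoxy member the same lone pair should already be delocalized into the ester carbonyl, and it should be less available to the alkene. The forecaster concluded that the methoxy member would have the lower barrier, and it guessed a size for the gap.

Barriers are counted from the separated molecules; unless something else is named they are given in electronic energy, in the gas phase, at ωB97M-V/def2-TZVP//B3LYP-D3(BJ)/def2-SVP. The blind forecast that the methoxy member would have the lower barrier holds: the barrier in electronic energy above the separated molecules at ωB97M-V/def2-TZVP//B3LYP-D3(BJ)/def2-SVP in the gas phase for the methoxy member, 29.0 kcal/mol, is lower than that for the acetoxy member, 30.5 kcal/mol. On the size of the gap, the blind forecast of 3.0 kcal/mol for the gap by which the methoxy member would lie below the other, both barriers taken in electronic energy above the separated molecules at ωB97M-V/def2-TZVP//B3LYP-D3(BJ)/def2-SVP in the gas phase, came out 1.5 kcal/mol too large, which counts as a hit. Going from one member to the other, the barrier in electronic energy above the separated molecules at ωB97M-V/def2-TZVP//B3LYP-D3(BJ)/def2-SVP in the gas phase of the acetoxy member lies 1.5 kcal/mol above that of the methoxy member.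

Now let us look at the two transition states. The bond orders are of Wiberg's kind, in the IAO basis, at B3LYP-D3(BJ)/def2-SVP. The transition state is early in both members. Start with the bond that forms at the carbon bearing the group. Here O3-C1 has covered 25% of the way to its product bond order at the transition state of the methoxy member, while O3-C1 has covered 30% of the way to its product bond order at the transition state of the acetoxy member. Next, set the two forming bonds of each member against each other. At the transition state of the methoxy member, O3-C1 is less advanced than N4-C5, and at the transition state of the acetoxy member, N4-C5 is further along than O3-C1. Then compare the members across both forming bonds. The two members are about the same in the mean share of their change in bond order that the two forming bonds have made and the share of its change in bond order that N4-C5 has made, all at the transition state. As for how evenly the bonds change, the synchronicity at the transition state of the acetoxy member, 0.77, is larger than that at the transition state of the methoxy member, 0.68.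

You should also ask where the step ends. The reaction energy in electronic energy between the separate, relaxed molecules of the two sides at ωB97M-V/def2-TZVP//B3LYP-D3(BJ)/def2-SVP in the gas phase for the methoxy member, -15.2 kcal/mol, is higher than that for the acetoxy member, -17.5 kcal/mol. Finally, the calculation also has the barriers at a second level, where the barrier in electronic energy above the separated molecules at B3LYP-D3(BJ)/def2-SVP in the gas phase for the methoxy member, 22.9 kcal/mol, is lower than that for the acetoxy member, 24.7 kcal/mol.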